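Look first at what surrounds the boron in the reactant, `C[N:4]([Cl:9])[B-:2]1([CH:1]2CCCC2)OCCO1`. B2 carries a formal negative charge and four bonds: one to the cyclopentyl carbon C1, one to the nitrogen N4 and two to oxygen. Both oxygens belong to one ring, closed by a two-carbon bridge. And what sits on the nitrogen? N4 bears a methyl group and the chlorine Cl9, so the cyclopentyl group and the chlorine stand on neighbouring atoms.

Now read the whole change as drawn: `C[N:4]([Cl:9])[B-:2]1([CH:1]2CCCC2)OCCO1>>C[N:4]([B:2]1OCCO1)[CH:1]1CCCC1.[Cl-:9]`. As drawn, from left to right, this step is a shift of carbon from boron to nitrogen with loss of chloride. Which bonds are involved? C1-N4 forms, while C1-B2 breaks and N4-Cl9 breaks. In the product, `CN(B1OCCO1)C1CCCC1`, the boron is neutral with three bonds, and the cyclopentyl group stands on nitrogen beside the methyl group. The chlorine leaves as `[Cl-]`.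

How high should the barrier be? From the structures alone, the forecaster reasoned that chloride would be a fine leaving group on nitrogen. It reasoned that the weak nitrogen-chlorine bond would give way readily. The forecaster expected the secondary carbon to sustain partial positive character better than a methyl would. The forecaster thought that the polar ether medium would solvate the departing chloride well and would keep the barrier low.

And how far downhill should the step go? The forecaster argued that a weak nitrogen-chlorine bond and a moderately weak carbon-boron bond would be exchanged for a strong carbon-nitrogen bond. It expected the boron to relax into a neutral ester. The forecaster also expected the charge to end up on a well-solvated chloride.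

Now you need a convention for the numbers. Here the level is ωB97M-V/def2-TZVP//B3LYP-D3(BJ)/ma-def2-SVP (with p functions on hydrogen) in a conductor-like polarizable continuum model of tetrahydrofuran, energies are told in electronic energy and a barrier is measured from the reactant at its lowest located minimum, save where something else is named; the geometries were optimised in that medium too. On that footing the calculation finds a barrier that comes to 18.6 kcal/mol in electronic energy above the reactant at its lowest located minimum at ωB97M-V/def2-TZVP//B3LYP-D3(BJ)/ma-def2-SVP (with p functions on hydrogen) in a conductor-like polarizable continuum model of tetrahydrofuran. The blind forecast of 12.0 kcal/mol for the barrier in electronic energy above the reactant at its lowest located minimum at ωB97M-V/def2-TZVP//B3LYP-D3(BJ)/ma-def2-SVP (with p functions on hydrogen) in a conductor-like polarizable continuum model of tetrahydrofuran was 6.6 kcal/mol too low.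

Walk with me along the kinds of energy, starting from that bare electronic value. The first stop is a barrier that comes to 18.0 kcal/mol in electronic energy with zero-point energy above the reactant at its lowest located minimum at ωB97M-V/def2-TZVP//B3LYP-D3(BJ)/ma-def2-SVP (with p functions on hydrogen) in a conductor-like polarizable continuum model of tetrahydrofuran. The second stop is a barrier that comes to 18.0 kcal/mol in enthalpy above the reactant at its lowest located minimum at ωB97M-V/def2-TZVP//B3LYP-D3(BJ)/ma-def2-SVP (with p functions on hydrogen) in a conductor-like polarizable continuum model of tetrahydrofuran. Then you reach a barrier that comes to 17.7 kcal/mol in free energy (harmonic, 1 atm) above the reactant at its lowest located minimum at ωB97M-V/def2-TZVP//B3LYP-D3(BJ)/ma-def2-SVP (with p functions on hydrogen) in a conductor-like polarizable continuum model of tetrahydrofuran. What about the low modes? Here you find a barrier that comes to 17.7 kcal/mol in free energy (low modes after Grimme, 1 atm) above the reactant at its lowest located minimum at ωB97M-V/def2-TZVP//B3LYP-D3(BJ)/ma-def2-SVP (with p functions on hydrogen) in a conductor-like polarizable continuum model of tetrahydrofuran.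

And the standard state? The standard state of a dissolved species' free energy is the reference concentration or pressure to which that free energy is referred. Changing that reference, you meet a barrier that comes to 17.7 kcal/mol in free energy (harmonic, 1 M) above the reactant at its lowest located minimum at ωB97M-V/def2-TZVP//B3LYP-D3(BJ)/ma-def2-SVP (with p functions on hydrogen) in a conductor-like polarizable continuum model of tetrahydrofuran. The last of the row is a barrier that comes to 17.7 kcal/mol in free energy (low modes after Grimme, 1 M) above the reactant at its lowest located minimum at ωB97M-V/def2-TZVP//B3LYP-D3(BJ)/ma-def2-SVP (with p functions on hydrogen) in a conductor-like polarizable continuum model of tetrahydrofuran.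

Now keep the geometries and change the method applied to them. The barrier in electronic energy above the reactant at its lowest located minimum in a conductor-like polarizable continuum model of tetrahydrofuran, always with the saddle point and the minima on both sides as optimised at B3LYP-D3(BJ)/ma-def2-SVP (with p functions on hydrogen), comes to 8.2 kcal/mol at B3LYP-D3(BJ)/ma-def2-SVP (with p functions on hydrogen), 10.9 kcal/mol at B3LYP-D3(BJ)/def2-TZVP, 17.0 kcal/mol at ωB97X-D/def2-TZVP and 18.6 kcal/mol at ωB97M-V/def2-TZVP.

Where does the step lead? The path ends with a -69.1 kcal/mol reaction energy in electronic energy between the minima at the two ends of the path at ωB97M-V/def2-TZVP//B3LYP-D3(BJ)/ma-def2-SVP (with p functions on hydrogen) in a conductor-like polarizable continuum model of tetrahydrofuran. The same path shows a -77.2 kcal/mol reaction energy in electronic energy between the minima at the two ends of the path at B3LYP-D3(BJ)/ma-def2-SVP (with p functions on hydrogen) in a conductor-like polarizable continuum model of tetrahydrofuran. The step also has a -66.5 kcal/mol reaction energy in electronic energy between the separate, relaxed molecules of the two sides at ωB97M-V/def2-TZVP//B3LYP-D3(BJ)/ma-def2-SVP (with p functions on hydrogen) in a conductor-like polarizable continuum model of tetrahydrofuran. The blind forecast of -45.0 kcal/mol for the reaction energy in electronic energy between the separate, relaxed molecules of the two sides at ωB97M-V/def2-TZVP//B3LYP-D3(BJ)/ma-def2-SVP (with p functions on hydrogen) in a conductor-like polarizable continuum model of tetrahydrofuran was 21.5 kcal/mol too high.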